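Picture the forecaster looking at `C[Si](C)(C)O[C:4](=[CH2:7])[O:1][CH2:8]/[CH:5]=[CH:9]/Cl` and at the product `C[Si](C)(C)O[C:4]([CH2:7][C@H:9](Cl)[CH:5]=[CH2:8])=[O:1]`, with nothing else to go on. The forecaster thought at once of a sigmatropic shift running through a ring of six reacting atoms. You can read the bookkeeping off the drawings yourself. C7-C9 forms. O1-C8 breaks. C4-O1 rises to a double bond, and so does C8-C5. C7-C4 drops to a single bond, and C5-C9 does likewise. A silyloxy group stands on C4, and the chlorine stands on C9.

What did the forecaster make of these two groups? The forecaster reasoned that the silyloxy group would feed electrons into the ring. It reasoned that the carbon-oxygen cleavage should therefore run in front of the carbon-carbon closure. From this it expected a rather long forming bond and a clearly stretched breaking bond. The same group should also bring the barrier beneath that of an unsubstituted allyl vinyl ether. The chlorine was thought to pull electrons weakly, so it should push the barrier up a little. The boat shape was expected to cost something against a chair, and the forming bond should be lengthened by it. As to position, the forecaster concluded that the transition state would be central.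

Now to the optimised saddle point, a boat ring of six atoms with a single imaginary frequency of 414i cm-1. Where does the new carbon-carbon contact stand? The structure has C7-C9 at 2.51 Å at the transition state, and the same pair ends as C7-C9 at 1.53 Å at the product end of the path. On that distance, the blind forecast of 2.30 Å for C7-C9 at the transition state is 0.21 Å shorter than the calculated value. And the bond that goes? It starts as O1-C8 at 1.42 Å at the reactant end of the path, and the saddle point has O1-C8 at 1.91 Å at the transition state. The forecast of 1.92 Å for O1-C8 is 0.01 Å longer than the calculated value and counts as a hit.

Lengths tell you where the atoms are. How much bonding is left between them? A word on definitions: charges are IAO charges and bond orders are Wiberg bond orders in the IAO basis, at B3LYP-D3(BJ)/def2-SVP. You find a C7-C9 bond order of 0.25 at the transition state and an O1-C8 bond order of 0.44. The four bonds around the ring that only change their order can be looked at in pairs. One pair shows a C4-O1 bond order of 1.31 and a C8-C5 bond order of 1.36. The other pair shows a C7-C4 bond order of 1.47 and a C5-C9 bond order of 1.53. Turned into progress, C7-C9 stands at 25% of its change in bond order, while O1-C8 stands at 53% of its change in bond order. At the transition state, C7-C9 is less advanced than O1-C8. Along the path O1-C8 changes before C7-C9, and along the path the bonds change in one stage. The motion at the saddle point can be split in the same way: O1-C8 makes up 60% of the stretching of the two forming and breaking bonds in the imaginary mode. The calculation also assigns a synchronicity of 0.64 at the transition state.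

Do the charges move? Take the two atoms of the breaking bond. The oxygen carries -0.35 e on O1 at the reactant end of the path and then -0.45 e on O1 at the transition state. Its partner carries -0.04 e on C8 at the reactant end of the path and then -0.11 e on C8 at the transition state.

How far along the way does the whole saddle point lie? Here on average the two forming and breaking bonds stand at 39% of their change in bond order. For the position, then: the blind forecast that the transition state would be central does not hold: the saddle point is early.

That leaves the energies, and you need the convention for them: the level is ωB97M-V/def2-TZVP//B3LYP-D3(BJ)/def2-SVP in the gas phase and the energies are given in electronic energy, unless something else is named; a barrier is counted from the minimum at the reactant end of the path. The step ends with a -36.0 kcal/mol reaction energy in electronic energy between the minima at the two ends of the path at ωB97M-V/def2-TZVP//B3LYP-D3(BJ)/def2-SVP in the gas phase. Does a surrounding medium matter for the climb? In the calculation, going from the gas phase to the SMD (solvation model based on density) continuum model of toluene at B3LYP-D3(BJ)/def2-SVP, in electronic energy, moves the barrier, counted from the reactant at its lowest located minimum, by 0.6 kcal/mol, which counts as about the same. Likewise, going from the gas phase to the SMD (solvation model based on density) continuum model of acetonitrile at B3LYP-D3(BJ)/def2-SVP, in electronic energy, moves the barrier, counted from the reactant at its lowest located minimum, by 0.6 kcal/mol, which counts as about the same. How high is the climb itself? Two other functionals on the same structures come before it. One of them yields a barrier of 21.3 kcal/mol in electronic energy above the minimum at the reactant end of the path at B3LYP-D3(BJ)/def2-SVP in the gas phase. Another yields a barrier of 28.6 kcal/mol in electronic energy above the minimum at the reactant end of the path at ωB97X-D/def2-SVP//B3LYP-D3(BJ)/def2-SVP in the gas phase. The reference value is a barrier of 27.1 kcal/mol in electronic energy above the minimum at the reactant end of the path at ωB97M-V/def2-TZVP//B3LYP-D3(BJ)/def2-SVP in the gas phase. Set against it, the blind forecast of 25.0 kcal/mol for the barrier in electronic energy above the minimum at the reactant end of the path at ωB97M-V/def2-TZVP//B3LYP-D3(BJ)/def2-SVP in the gas phase lies 2.1 kcal/mol under the calculated value.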